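`CC[C:7](C(=O)OC)=[N+:6]=[N-:5].N#C[C:3](C#N)=[CH2:2]>>CC[C@@:7]1(C(=O)OC)[N:6]=[N:5][C:3](C#N)(C#N)[CH2:2]1`

`C=C[C:7](C(=O)OC)=[N+:6]=[N-:5].N#C[C:3](C#N)=[CH2:2]>>C=C[C@@:7]1(C(=O)OC)[N:6]=[N:5][C:3](C#N)(C#N)[CH2:2]1`

As drawn, from left to right, either reaction is a 1,3-dipolar cycloaddition of a diazo compound to an alkene.

Common to both members are the alkene partner and the diazo framework. The alkene has a methylene carbon, C2, doubly bonded to C3, and C3 carries two cyano groups. The diazo compound has a chain of three atoms, C7, N6 and N5, drawn with a formal positive charge on N6 and a formal negative charge on N5; C7 also carries a methyl ester group. In each member, two bonds form between the partners: the new bond C7-C2 at one end of the diazo chain, and the new bond N5-C3 at the other. C7-N6 drops to a single bond, and C2-C3 drops to a single bond. N6-N5 is drawn double on both sides of the arrow. No bond breaks outright, and the drawn products carry no formal charges. One group distinguishes the members, and it stands on C7, an atom of the new bond C7-C2: an ethyl group in the ethyl member, a vinyl group in the vinyl member. The carbon-carbon double bond of the vinyl group is attached directly to C7 and stays intact in the product. The products are five-membered rings of C7, N6, N5, C3 and C2. In each, C2 is a ring methylene, C3 holds the two cyano groups, and C7 holds the ester group beside the ethyl or vinyl group, with one configuration drawn at that carbon.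

All barriers here are electronic energies from one level, B3LYP-D3(BJ)/def2-SVP; either member's barrier starts from the separated molecules; at 1.0 kcal/mol or less a gap counts as too close to call; the energies in both media rest on the geometries optimised in the gas phase. The ethyl member comes to a barrier of 3.2 kcal/mol in the gas phase, the vinyl member to one of 8.1 kcal/mol; between the two lies a gap of 4.9 kcal/mol, the ethyl member being the lower. In a conductor-like polarizable continuum model of toluene the barrier is 2.6 kcal/mol for the ethyl member and 8.1 kcal/mol for the vinyl member: the ethyl member has the lower barrier, by 5.5 kcal/mol. The ethyl member's barrier moves by -0.6 kcal/mol from the gas phase to the conductor-like model of toluene, the vinyl member's by 0.0 kcal/mol; the gap between the two, counted as the vinyl member's barrier less the ethyl member's, changes from +4.9 kcal/mol to +5.5 kcal/mol, by 0.6 kcal/mol. Taking the counted pairs of the class together, 121 pairs of 138 reactions, the median size of a barrier's move is 0.5 kcal/mol, that of a gap's move 0.3 kcal/mol; 0.6 kcal/mol or less is the move of eight gaps in ten; 101 of the pairs have a gap that is called in the gas phase: in the conductor-like model of toluene the order is kept in 100 of these, turned round in none and too close to call in 1; this pair is one of those counted. As for a further pair of this class, the estimate of the gap in the conductor-like model of toluene is the gap in the gas phase, to within 0.6 kcal/mol in eight cases of ten; a single barrier moves further, though by less than twice as much: 0.5 kcal/mol in the median against 0.3 kcal/mol; none of these numbers says how accurate the continuum model is. Here the gap moves by 0.6 kcal/mol, which is within the allowance of 0.6 kcal/mol; the order of the two holds, with the ethyl member the lower in the gas phase as in the conductor-like model of toluene.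

How often such an estimate holds was counted on some computed cases of the class; for further cases it may hold less often.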